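`C=C(N)/[C:1](C)=[CH:5]/[C:6](=O)[CH3:9]`

Four atoms make up the ring at the transition state: C1, C5, C6 and C9. C9 is the methyl carbon of the acetyl group on C6, and in this step it moves across the ring from C6 to C1. C9-C1 forms and C9-C6 breaks. C1-C5 drops to a single bond and C6-C5 rises to a double bond. The oxygen stays on C6, and the product carries a ketene end, with C1 now a quaternary carbon.

Written out, the two reactions are `C=C(N)/[C:1](C)=[CH:5]/[C:6](=O)[CH3:9]>>C=C(N)[C:1](C)([CH:5]=[C:6]=O)[CH3:9]` for the 1-aminovinyl member and `C/[C:1](CN)=[CH:5]\[C:6](=O)[CH3:9]>>C[C:1](CN)([CH:5]=[C:6]=O)[CH3:9]` for the aminomethyl member. They differ in one group, and it stands directly on C1, an atom that gains a bond in the step. C1 also carries a methyl group in both members. In the 1-aminovinyl member, the carbon attached to C1 bears the amino group and is double-bonded to a methylene end. That places a carbon-carbon double bond next to C1-C5 as drawn. In the aminomethyl member, the attached carbon is a saturated methylene bearing the amino group.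

What does this swap do to the barrier, and in which direction? What happens at C1 and at the two bonds to C9 at the transition state? Where does the step end?

What follows is electronic energy at ωB97M-V/def2-TZVP on geometries from B3LYP-D3(BJ)/def2-SVP in the gas phase wherever nothing else is named, with each barrier counted from the minimum at the reactant end of the path. The calculation gives a barrier for the 1-aminovinyl member of 83.0 kcal/mol in electronic energy above the minimum at the reactant end of the path at ωB97M-V/def2-TZVP//B3LYP-D3(BJ)/def2-SVP in the gas phase. Next to it stands a barrier for the aminomethyl member of 84.0 kcal/mol in electronic energy above the minimum at the reactant end of the path at ωB97M-V/def2-TZVP//B3LYP-D3(BJ)/def2-SVP in the gas phase. Set side by side, the barrier in electronic energy above the minimum at the reactant end of the path at ωB97M-V/def2-TZVP//B3LYP-D3(BJ)/def2-SVP in the gas phase of the aminomethyl member lies 1.1 kcal/mol above that of the 1-aminovinyl member.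

On to the transition states, where charges are IAO charges and bond orders are Wiberg bond orders in the IAO basis, at B3LYP-D3(BJ)/def2-SVP. The group sits on C1, the atom that receives C9. The bond to ask about next is C9-C1, then C9-C6. How far has each come in the two members, and what charge sits on C9 and C6? The two members are about the same in the share of its change in bond order that C9-C1 has made, the share of its change in bond order that C9-C6 has made, the charge on C9 and the charge on C6, all at the transition state. Along the path, the transition state is central in both members.

C1 carries the changed group, and its charge is the next thing to look at. The optimised structures have C1 with a charge of 0.18 e at the transition state of the 1-aminovinyl member, beside C1 with a charge of 0.20 e at the transition state of the aminomethyl member.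

Now the far end of the path, the ketene. The reaction energy in electronic energy between the minima at the two ends of the path at ωB97M-V/def2-TZVP//B3LYP-D3(BJ)/def2-SVP in the gas phase for the aminomethyl member, 3.2 kcal/mol, is lower than that for the 1-aminovinyl member, 5.4 kcal/mol.

A second pair of barriers goes beside the first. One is a barrier for the 1-aminovinyl member of 79.8 kcal/mol in electronic energy above the minimum at the reactant end of the path at B3LYP-D3(BJ)/def2-SVP in the gas phase. The other is a barrier for the aminomethyl member of 82.1 kcal/mol in electronic energy above the minimum at the reactant end of the path at B3LYP-D3(BJ)/def2-SVP in the gas phase.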